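Start with what hangs on the ring: `C[C@@H:9]1[CH:7]=[C:6](Cl)[CH2:5][C:8]1=[O:4]>>C/[CH:9]=[CH:7]/[C:6](Cl)=[CH2:5].[C-:8]#[O+:4]`. The ketone carbon C8, double-bonded to O4, has two ring neighbours. One is C5, a plain methylene. The other is C9, which carries a hydrogen and a methyl group and is a stereocentre. Neither neighbour of C8 bears the chlorine: that sits on C6, one of the two alkene carbons, and C6 is bonded to C5. The other alkene carbon, C7, carries a hydrogen and is bonded to C9. Five atoms make up the ring of `C[C@@H:9]1[CH:7]=[C:6](Cl)[CH2:5][C:8]1=[O:4]`: C5, C6, C7, C9 and C8. So the alkene stands across the ring from the carbonyl group, with one saturated carbon on each side between them.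

The product side holds two molecules and no ring: the open chain `[CH2:5]=[C:6](Cl)/[CH:7]=[CH:9]/C` and carbon monoxide, `[C-:8]#[O+:4]`. The carbonyl carbon leaves with its oxygen, so C9-C8 breaks and C5-C8 breaks. No two atoms that are apart in the ring end up bonded in the products. The chain closes its account with the electrons left behind: C9-C7 rises to a double bond, C6-C5 rises to a double bond, and C7-C6 drops to a single bond. C8-O4, drawn double in the ketone, is drawn triple in `[C-]#[O+]`. The chlorine stays on C6, now an inner carbon of the diene, and the methyl group stays on C9, which is no longer a stereocentre. The chain is drawn with the methyl group and C6 trans across C9-C7.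

How high is the barrier to this loss of carbon monoxide? Each number in a solvent rests on single points at the gas-phase geometries, in electronic energy at B3LYP-D3(BJ)/def2-SVP, and is set against the gas phase; the barrier is counted from the minimum at the reactant end of the path; up to 0.5 kcal/mol counts as about the same. For pulling C8 and O4 out of the ring, the calculation gives a barrier of 51.6 kcal/mol in the gas phase. For acetonitrile, the conductor-like model raises the barrier by 1.6 kcal/mol; SMD raises it by 3.1 kcal/mol. For toluene, the conductor-like model raises the barrier by 0.9 kcal/mol; SMD raises it by 2.4 kcal/mol. In the conductor-like model the barrier comes out 0.7 kcal/mol higher in acetonitrile than in toluene. The charges are IAO charges. The labelled atoms are the ring atoms C5, C6, C7, C8 and C9 and the carbonyl oxygen O4, and the bonds that change at them are C9-C8, C5-C8, C9-C7, C6-C5, C7-C6 and C8-O4. At the transition state the labelled atoms bear 0.42 e less charge, signs aside, than at the reactant end of the path. In every 100 steps computed alike whose labelled atoms bear over 0.10 e less charge, signs aside, at the transition state, acetonitrile in the conductor-like model lowers the barrier in 31, raises it in 33 and leaves it about the same in 36: this step belongs to the 33 with the higher barrier; in SMD acetonitrile raises this step's barrier.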